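In both reactions the alcohol `CCCO` meets a nitrile, and the labelled equation `C[C:5]#[N:9].C[CH2:8][CH2:2][OH:6]>>[O:6]=[CH2:2].C/[C:5](=[N:9]/[H])[CH2:8]C` names the atoms that take part. The hydroxyl hydrogen H6 sits on O6, O6 on C2, and C2 on C8, which bears the terminal methyl group of the chain. In the nitrile, C5 is triply bonded to N9. Between the reactants and the products C8-C5 forms, H6-N9 forms, C2-C8 breaks and O6-H6 breaks. The products are formaldehyde, `[CH2:2]=[O:6]`, and an imine in which C5 holds the ethyl group and N9 holds the former H6. At the transition state the reacting atoms form a ring of six atoms. The one change is the group on C5: methyl in `C[C:5]#[N:9]`, dimethylamino in `CN(C)[C:5]#[N:9]`. It stands directly on an atom that takes up a new bond, and next to N9, which takes up the hydrogen.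

The forecaster reasoned that the bond made at the nitrile carbon would decide the height of the barrier. It reasoned that an amino lone pair would feed into the triple bond and should leave that carbon a poorer acceptor for the incoming alkyl carbon. The forecaster thought that the same donation would help the hydrogen transfer to nitrogen, but that this help would only partly compensate. The forecaster expected the methyl member to have the lower barrier, with a gap of a few units of energy.

For what follows, energies are given in electronic energy at B3LYP-D3/TZVP in the gas phase, unless something else is named, and a barrier is counted from the separate reactants, each as the data set optimised it on its own. The energies are the RGD1 data set's own, at B3LYP-D3/TZVP; the set assigned each saddle point to its reaction with a trained classifier and reports no path followed from any of them at a DFT level; bond orders and charges are ours, at B3LYP-D3(BJ)/def2-SVP on the data set's geometries. As to which member lies below the other, the blind forecast that the methyl member would have the lower barrier does not hold: the barrier in electronic energy at B3LYP-D3/TZVP in the gas phase (above the separate reactants, each as the data set optimised it on its own) for the methyl member, 75.5 kcal/mol, is higher than that for the dimethylamino member, 72.5 kcal/mol. On the size of the difference, the blind forecast of 3.0 kcal/mol for the gap by which the methyl member would lie below the other, both barriers taken in electronic energy at B3LYP-D3/TZVP in the gas phase (above the separate reactants, each as the data set optimised it on its own), came out 6.0 kcal/mol too large. Set side by side, the barrier in electronic energy at B3LYP-D3/TZVP in the gas phase (above the separate reactants, each as the data set optimised it on its own) of the dimethylamino member lies 3.0 kcal/mol below that of the methyl member.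

The group stands on C5. The bond to ask about next is C8-C5. Here by bond order is meant the Wiberg bond order in the IAO basis, at B3LYP-D3(BJ)/def2-SVP on the data set's geometries. In the calculation, C2-C8 is further along than C8-C5 at the transition state of the methyl member, and C2-C8 is further along than C8-C5 at the transition state of the dimethylamino member. The hydrogen transfer gives a like statement for each member: at the transition state of the methyl member, H6-N9 is further along than C8-C5, and at the transition state of the dimethylamino member, C8-C5 is less advanced than H6-N9. The optimised saddle point has C8-C5 at 2.22 Å at the transition state of the methyl member, and its counterpart has C8-C5 at 2.25 Å at the transition state of the dimethylamino member. At the nitrogen, the computed structures show H6-N9 at 1.17 Å at the transition state of the methyl member and H6-N9 at 1.14 Å at the transition state of the dimethylamino member. For the bond that gives up the hydrogen, O6-H6 at the transition state of the methyl member, 1.31 Å, is shorter than that bond at the transition state of the dimethylamino member, 1.37 Å. In the overall measures, the two members are about the same in the mean share of their change in bond order that the four forming and breaking bonds have made and the synchronicity, all at the transition state, and the transition state is central in both members. Across the two product sides, the reaction energy in electronic energy at B3LYP-D3/TZVP in the gas phase (between the molecules of the two sides, each as the data set optimised it on its own) for the dimethylamino member, 1.1 kcal/mol, is lower than that for the methyl member, 12.0 kcal/mol. There remains the carbon-carbon bond of the alcohol that breaks: C2-C8 at the transition state of the dimethylamino member, 2.11 Å, is shorter than that bond at the transition state of the methyl member, 2.17 Å. Which C2-C8 distance goes with the lower barrier in this pair? In this pair the lower barrier in electronic energy at B3LYP-D3/TZVP in the gas phase goes with the shorter C2-C8 distance at the transition state.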